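Exam question: which bonds change in `C[C:3]#[N+:9][N-:8][C:6](C1OCCO1)=[O:1]>>C[c:3]1[n:9][n:8][c:6](C2OCCO2)[o:1]1`, and what is to be allowed for when the barrier of a step like this is taken from one kind of calculation to another?

Answer: in the reactant `C[C:3]#[N+:9][N-:8][C:6](=[O:1])C1OCCO1`, a methyl group sits on C3, and C6 bears the carbonyl oxygen O1 together with a dioxolane ring. That dioxolane is a five-membered ring with two oxygen atoms, and both oxygens are bonded to the ring carbon that links it to the rest of the molecule. As drawn, from left to right, this step is a ring closure of an N-acyl nitrile imine to a 1,3,4-oxadiazole.

C3 is triple-bonded to N9, which carries a formal positive charge. N9 is bonded to N8, which carries a formal negative charge and is bonded to C6. The atoms C3, N9, N8, C6 and O1 thus make up an open chain, with C3 at one end and O1 at the other. The methyl carbon and the dioxolane ring lie outside that chain, and their bonds stay as drawn.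

One bond forms: C3-O1, which joins the two ends of the chain. No bond is lost altogether. Three bonds change their order: C6-O1 drops to a single bond, N8-C6 rises to a double bond, and C3-N9 drops from a triple to a double bond.

The product `C[c:3]1[n:9][n:8][c:6](C2OCCO2)[o:1]1` holds one new ring of five atoms: two carbons, two nitrogens and one oxygen. In it O1 links C3 and C6, C3 still bears the methyl group, C6 still bears the dioxolane ring, and neither N8 nor N9 carries a formal charge.

Geometries from B3LYP-D3(BJ)/def2-SVP; on them electronic energies in the gas phase, barriers from the reactant at its lowest located minimum. At M06-2X/def2-TZVP this step's barrier is 8.6 kcal/mol, at ωB97M-V/def2-TZVP 5.5 kcal/mol: a move by -3.1 kcal/mol. That move has a median of -3.2 kcal/mol in its class (97 steps computed alike) and runs from -3.4 kcal/mol to -3.1 kcal/mol in eight of ten: this step lies at the upper edge of that span. In eight of ten or more of these steps the class's median, added to the barrier at M06-2X/def2-TZVP, gave the barrier at ωB97M-V/def2-TZVP to within 0.2 kcal/mol: on a next step of the class computed alike allow for that much. This step's own sum, 5.4 kcal/mol, misses its barrier at ωB97M-V/def2-TZVP by 0.1 kcal/mol: within the allowance; with nothing added the two barriers lie 3.1 kcal/mol apart; this step is itself among the 97 steps counted.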